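Can you walk me through this step, atom by atom: `N#Cc1ccc([S@:8](=O)[O:3][CH2:2][C:1]#[CH:5])cc1>>N#Cc1ccc([S@@:8](=O)([CH:5]=[C:1]=[CH2:2])=[O:3])cc1`?

Gladly, and we start with what the drawing alone tells us. On the left, S8 carries a benzene ring with a cyano group on it, one doubly bonded oxygen, and O3, which is singly bonded. O3 links S8 to the methylene carbon C2. C2 sits next to C1, and C1 is triply bonded to C5, the end carbon of the alkyne, which bears one hydrogen. On the right, the benzene ring and its cyano group are still on S8, and so is the other oxygen, but O3 is now doubly bonded to S8 and has lost its link to C2. S8 now holds C5 directly, and the chain C5, C1, C2 is an allene with a methylene end at C2.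

The step drawn here, read from left to right, is a [2,3] rearrangement of a propargyl sulfinate to an allenyl sulfone.

So the drawing asks for one new bond and one broken bond: C5-S8 forms and C2-O3 breaks. C1-C2 rises to a double bond, and so does O3-S8, while C5-C1 goes from triple to double as drawn. At the transition state the reacting atoms form a ring of five atoms: S8, O3, C2, C1 and C5.

Two conventions come before we walk the path. For every energy that comes, barriers are counted from the minimum at the reactant end of the path; unless something else is named they are given in electronic energy, in the gas phase, at B3LYP-D3(BJ)/def2-SVP. For the bonds, the bond orders are of Wiberg's kind, in the IAO basis.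

Take C5 and S8, the atoms that join, and C2-O3, the bond that breaks. At 3% of the stretch of the path in which the bonds change the electronic energy at B3LYP-D3(BJ)/def2-SVP in the gas phase is 19.8 kcal/mol above the minimum at the reactant end of the path, with C5-S8 at 2.58 Å (bond order 0.07), C2-O3 at 1.46 Å (0.91).

Where does the transition state lie? The transition state comes at 47% of the stretch of the path in which the bonds change. Judged by how far the bond changes have come at the transition state, 52% on average (under 40% early, over 60% late), the transition state is central; the per cent of the stretch says where it lies on the way, which is another measure.

How high is the transition state? The calculation gives a 33.1 kcal/mol barrier in electronic energy above the minimum at the reactant end of the path at B3LYP-D3(BJ)/def2-SVP in the gas phase. Beside it stands a 28.5 kcal/mol barrier in electronic energy above the minimum at the reactant end of the path at ωB97M-V/def2-TZVP//B3LYP-D3(BJ)/def2-SVP in the gas phase.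

Do C5-S8 and C2-O3 change together or one after the other? Along the path C2-O3 lags behind C5-S8. C5-S8 reaches half of its change at 32% of the stretch of the path in which the bonds change, and C2-O3 reaches half of its change at 63% of that stretch. The path has a single stage.

Return now to C5-S8 and C2-O3. At 99% of the stretch of the path in which the bonds change the electronic energy at B3LYP-D3(BJ)/def2-SVP in the gas phase is 14.9 kcal/mol above the minimum at the reactant end of the path, with C5-S8 at 1.85 Å (bond order 0.71), C2-O3 at 2.45 Å (0.06). At 99% of that stretch the path is not yet at its end: the energy there lies 16.4 kcal/mol above the minimum at the product end of the path. The step has a reaction energy of -1.5 kcal/mol in electronic energy between the minima at the two ends of the path at B3LYP-D3(BJ)/def2-SVP in the gas phase. A basis as small as def2-SVP describes oxidised sulfur poorly. B3LYP-D3(BJ)/def2-SVP puts this step's reaction energy too high: on the same geometries ωB97M-V/def2-TZVP gives -13.8 kcal/mol.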